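`c1cncc([C:8](=[O:3])[SiH3:6])c1>>c1cncc([C:8][O:3][SiH3:6])c1`

`c1coc([C:8](=[O:3])[SiH3:6])n1>>c1coc([C:8][O:3][SiH3:6])n1`

The pair shown is made of two reactions of a single class: each time, from left to right as drawn, a 1,2-shift of silicon from carbon to oxygen in an acylsilane.

The single change between the two structures is the ring: the 3-pyridyl member carries a six-membered ring with one nitrogen atom, the oxazol-2-yl member a five-membered ring with one nitrogen atom and one oxygen atom. On the left-hand side of each reaction stands the acylsilane, in which C8 is double-bonded to O3 and bonded to Si6 and to the ring. On the right-hand side, C8 is bonded only to O3 and to the ring, and O3 carries Si6. In both reactions the Si6-O3 bond is new, Si6-C8 is lost, and C8-O3 drops to a single bond. On each side the ring is bonded directly to C8, an atom whose bonds change. In the 3-pyridyl member one ring carbon separates the attachment carbon from the ring nitrogen; in the oxazol-2-yl member the attachment carbon is bonded to both the ring nitrogen and the ring oxygen.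

The four reaction energies are electronic energies, computed for the gas phase; two reaction energies within 1.0 kcal/mol of each other are too close to call; otherwise the more negative one is named as the lower; right-hand side less left-hand side, taken between the reactant and the product, each at its lowest located minimum: that is either member's reaction energy; structures are not part of the comparison: reactants and products are those optimised at B3LYP-D3(BJ)/def2-SVP for both levels.

At M06-2X/def2-TZVP the 3-pyridyl member shows a reaction energy of 25.7 kcal/mol, the oxazol-2-yl member one of 27.8 kcal/mol: a difference of 2.1 kcal/mol, and the 3-pyridyl member lies lower.

For the reaction energy at ωB97M-V/def2-TZVP the calculation returns 26.4 kcal/mol for the 3-pyridyl member and 28.7 kcal/mol for the oxazol-2-yl member; the 3-pyridyl member's reaction energy is the lower of the two, by 2.3 kcal/mol.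

Subtracting the 3-pyridyl member's reaction energy from the oxazol-2-yl member's gives the energy of a formal exchange: the oxazol-2-yl member's reaction forwards, the 3-pyridyl member's backwards.

As the level changes, the 3-pyridyl member's reaction energy shifts by +0.7 kcal/mol, the oxazol-2-yl member's by +0.9 kcal/mol; the difference between the two changes by 0.2 kcal/mol, from +2.1 kcal/mol to +2.3 kcal/mol.

For this class the count runs over 98 pairs, which draw on 80 reactions: by size, reaction energies shift by 0.6 kcal/mol in the median and differences change by 0.1 kcal/mol; eight in ten differences change by no more than 0.2 kcal/mol; a lower member can be named at M06-2X/def2-TZVP in 47 pairs: at ωB97M-V/def2-TZVP the same member is lower in 45, the other in none, and the call is too close in 2; this pair is one of the pairs counted for the class.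

For a pair of the class that was not counted, take the difference at ωB97M-V/def2-TZVP to be its value at M06-2X/def2-TZVP: within 0.2 kcal/mol of that value eight times out of ten; in 45 of the 47 ranked pairs the lower member stays the same; one reaction energy alone shifts by 0.6 kcal/mol in the median, at least double the 0.1 kcal/mol of a difference; the 0.2 kcal/mol reflects how the differences scatter, not how accurate either level is.

For this pair the rule is off by 0.2 kcal/mol, a miss within the 0.2 kcal/mol that covers eight pairs in ten; the ranking is the same both times: the 3-pyridyl member lies lower at M06-2X/def2-TZVP and at ωB97M-V/def2-TZVP.

How often such an estimate holds was counted on some computed cases of the class; for further cases it may hold less often.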